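`O(c1c(cc(c([c:3]1)C(C)(c1ccccc1)C)O)C(c1ccccc1)(C)C)C[CH:5]=[CH2:9]`

I start with C9-C3 and C9-C5, the bonds that change: `O(c1c(cc(c([c:3]1)C(C)(c1ccccc1)C)O)C(c1ccccc1)(C)C)C[CH:5]=[CH2:9]>>c1ccccc1C(c1c2[c:3](c(C(C)(C)c3ccccc3)c(c1)O)[CH2:9][CH:5]CO2)(C)C`. C9-C3 forms. C9-C5 becomes a single bond. No drawn bond breaks. As drawn, the step is a six-membered ring closure by an aryl radical on an allyl group.

Now the neighbours. C3 has no hydrogen and carries the unpaired electron. One ring neighbour of C3 bears the allyl oxygen. The other bears a carbon with two methyl groups and a phenyl group. A second such group sits on the other side of the oxygen-bearing carbon, and a hydroxyl group sits on the ring too. C9 is the terminal methylene of the allyl group. C5 is its inner carbon, with one hydrogen, joined to the methylene next to oxygen. In the product, C5 has the unpaired electron, and C9 is bonded to both C3 and C5.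

So I have questions. How long is the forming bond at the saddle point? And what has happened to C9-C5 there? The optimised structure has a C9-C3 length of 2.28 Å in the transition structure, beside C9-C5 of length 1.35 Å at the transition state. For the allyl bond I compare C9-C5 measuring 1.32 Å in the path's first minimum. For the new ring I note C9-C3 measuring 1.52 Å at the path's end, beside C9-C5 of length 1.49 Å at the product end of the path.

On to the energy, with one convention: values are gas-phase free energy (298 K, 1 atm, Grimme's treatment of low modes), measured from the path's first minimum. OrbMol v2 (a neural network potential) produced the energies and structures.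

How high is the step? I get a barrier that comes to 9.2 kcal/mol. Where does it finish? The calculation yields a reaction energy that comes to -25.8 kcal/mol between the minima at either end. A single initial conformer lies behind the barrier. The potential aims to copy ωB97M-V with def2-TZVPD.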